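The 2-fluorophenyl member as drawn: `CC(C)/[CH:4]=[S+:3]/[O-:8].Fc1ccccc1[CH:7]=[CH2:6]>>CC(C)[C@@H:4]1[S:3][O:8][C@H:7](c2ccccc2F)[CH2:6]1`.

The cyclopropyl member as drawn: `CC(C)/[CH:4]=[S+:3]/[O-:8].C1CC1[CH:7]=[CH2:6]>>CC(C)[C@@H:4]1[S:3][O:8][C@H:7](C2CC2)[CH2:6]1`.

Taken from left to right as drawn, the one reaction is a 1,3-dipolar cycloaddition of a sulfine (a thiocarbonyl oxide) to an alkene and so is the other.

Same in both: the left-hand side holds two separate molecules, and one of them is the identical sulfine, with an isopropyl group on C4, C4 double-bonded to S3, and S3 carrying O8, formally plus on S3 and minus on O8. The other molecule is a monosubstituted alkene: C6 is its bare methylene end, double-bonded to C7. The right-hand side of each member is one neutral molecule, a five-membered ring running C4, S3, O8, C7, C6 and back to C4. New on the right, for both members: two bonds, C4-C6 and O8-C7. C4-S3 drops to a single bond, and C6-C7 drops to a single bond. The formal charges on S3 and O8 are gone, and C4 and C7 are drawn as stereocentres.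

The one group swapped is the substituent on C7. In the 2-fluorophenyl member it is a benzene ring bonded to C7 through one ring carbon, with the fluorine on the neighbouring ring carbon. In the cyclopropyl member it is a three-membered carbon ring, also bonded to C7 through one ring carbon. On both sides of each reaction this group sits directly on C7, an atom whose bonds change: on the left it is on the alkene carbon, and on the right it is on the ring carbon bonded to O8.

What is compared throughout is the electronic reaction energy in the gas phase; reactants and products keep the structures optimised at B3LYP-D3(BJ)/def2-SVP, at whichever level their energy is computed; lower means more negative or less positive, and a lower member is named only where the two differ by more than 1.0 kcal/mol; either member's reaction energy is a difference between the separate, relaxed molecules of the two sides: right-hand side less left-hand side.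

For the reaction energy at M06-2X/def2-TZVP the calculation returns -36.8 kcal/mol for the 2-fluorophenyl member and -38.0 kcal/mol for the cyclopropyl member: a difference of 1.2 kcal/mol, and the cyclopropyl member lies lower.

At ωB97M-V/def2-TZVP the reaction energy of the 2-fluorophenyl member is -36.7 kcal/mol and that of the cyclopropyl member -37.3 kcal/mol; with a difference of 0.6 kcal/mol no lower member is named.

Subtracting the 2-fluorophenyl member's reaction energy from the cyclopropyl member's gives the energy of a formal exchange: the cyclopropyl member's reaction forwards, the 2-fluorophenyl member's backwards.

The shifts from M06-2X/def2-TZVP to ωB97M-V/def2-TZVP are +0.1 kcal/mol (the 2-fluorophenyl member) and +0.7 kcal/mol (the cyclopropyl member); that takes the difference from -1.2 kcal/mol to -0.6 kcal/mol: a change of 0.6 kcal/mol.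

For 480 pairs from 376 reactions of the class, the median shift of a reaction energy is 0.6 kcal/mol in size, the median change of a difference 0.3 kcal/mol; eight in ten differences change by 0.7 kcal/mol or less; a lower member can be named at M06-2X/def2-TZVP in 354 pairs: at ωB97M-V/def2-TZVP the same member is lower in 334, the other in none, and the call is too close in 20; that count includes this pair.

If a further pair from the class is to be judged, take the difference as it stands at M06-2X/def2-TZVP and use that value at ωB97M-V/def2-TZVP: eight pairs out of ten stay within 0.7 kcal/mol; the ranking is kept in 334 of 354 ranked pairs; the 0.3 kcal/mol of a difference compares with 0.6 kcal/mol for a reaction energy on its own: at least double; the 0.7 kcal/mol reflects how the differences scatter, not how accurate either level is.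

The rule, applied to this pair, misses by 0.6 kcal/mol, within the 0.7 kcal/mol allowed; the ranking that can be given at M06-2X/def2-TZVP, with the cyclopropyl member lower, is too close to call at ωB97M-V/def2-TZVP.

How often such an estimate holds was counted on some computed cases of the class; for further cases it may hold less often.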